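`O=[N+]([O-])c1cccc([N:9]=[N+:4]=[N-:3])c1.C1[CH:8]=[CH:2]1`

Two bonds have to be made: N9-C8 forms and N3-C2 forms. None has to be broken outright. The partners are the aryl azide `O=[N+]([O-])c1cccc([N:9]=[N+:4]=[N-:3])c1`, whose nitro group stands on the benzene ring meta to N9, and the three-membered cyclic alkene `C1[CH:8]=[CH:2]1`. In the azide, N9 carries the aryl ring, N4 is the central nitrogen with the formal positive charge, and N3 is the terminal nitrogen with the formal negative charge. In the alkene, C8 and C2 are the two carbons of the double bond, and both are tied to the same methylene carbon. The product `O=[N+]([O-])c1cccc([N:9]2[N:4]=[N:3][C@H:2]3C[C@@H:8]23)c1` keeps that small ring and has a new five-membered ring joined to it along C8-C2. Within the new ring, N9-N4 drops to a single bond and C8-C2 drops to a single bond, while N4 and N3 are drawn with a double bond between them and without formal charges. At the saddle point the reacting atoms N9, N4, N3, C2 and C8 form a ring of five atoms.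

The saddle point and the minima on both sides were optimised at B3LYP-D3(BJ)/def2-SVP in the gas phase; every other level enters as a single point on those geometries. How high is the barrier of this step at the geometry's own level? What does each of the other levels give for it? By how much does each differ from the geometry's own level, and in which direction?

A convention comes before any energy: barriers are counted from the separated molecules; unless something else is named they are given in electronic energy, in the gas phase, at B3LYP-D3(BJ)/def2-SVP. For the approach of azide and alkene the optimisation yields a barrier in electronic energy above the separated molecules at B3LYP-D3(BJ)/def2-SVP in the gas phase that comes to 8.7 kcal/mol. On the same geometries, the next level to be taken has a barrier in electronic energy above the separated molecules at B3LYP/6-31G(d)//B3LYP-D3(BJ)/def2-SVP in the gas phase that comes to 12.8 kcal/mol. For the level that comes after it, the calculation finds a barrier in electronic energy above the separated molecules at B3LYP-D3(BJ)/6-31G(d)//B3LYP-D3(BJ)/def2-SVP in the gas phase that comes to 7.4 kcal/mol. The fourth level comes out as a barrier in electronic energy above the separated molecules at B3LYP-D3(BJ)/def2-TZVP//B3LYP-D3(BJ)/def2-SVP in the gas phase that comes to 11.5 kcal/mol. Next in the series stands a barrier in electronic energy above the separated molecules at M06-2X/def2-TZVP//B3LYP-D3(BJ)/def2-SVP in the gas phase that comes to 16.6 kcal/mol. The remaining level returns a barrier in electronic energy above the separated molecules at ωB97X-D/def2-SVP//B3LYP-D3(BJ)/def2-SVP in the gas phase that comes to 12.7 kcal/mol.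

The reaction energies can be told in the same order, beginning with a reaction energy of -55.3 kcal/mol in electronic energy between the separate, relaxed molecules of the two sides at B3LYP-D3(BJ)/def2-SVP in the gas phase. The next two levels have a reaction energy of -51.5 kcal/mol in electronic energy between the separate, relaxed molecules of the two sides at B3LYP/6-31G(d)//B3LYP-D3(BJ)/def2-SVP in the gas phase and a reaction energy of -57.2 kcal/mol in electronic energy between the separate, relaxed molecules of the two sides at B3LYP-D3(BJ)/6-31G(d)//B3LYP-D3(BJ)/def2-SVP in the gas phase. Then come a reaction energy of -49.4 kcal/mol in electronic energy between the separate, relaxed molecules of the two sides at B3LYP-D3(BJ)/def2-TZVP//B3LYP-D3(BJ)/def2-SVP in the gas phase and a reaction energy of -54.0 kcal/mol in electronic energy between the separate, relaxed molecules of the two sides at M06-2X/def2-TZVP//B3LYP-D3(BJ)/def2-SVP in the gas phase. The series closes with a reaction energy of -62.1 kcal/mol in electronic energy between the separate, relaxed molecules of the two sides at ωB97X-D/def2-SVP//B3LYP-D3(BJ)/def2-SVP in the gas phase.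

Now the shifts of the barrier against the geometry's own level. In electronic energy in the gas phase, the change from B3LYP-D3(BJ)/def2-SVP to B3LYP/6-31G(d)//B3LYP-D3(BJ)/def2-SVP raises the barrier, counted from the separated molecules, by 4.1 kcal/mol. In electronic energy in the gas phase, the change from B3LYP-D3(BJ)/def2-SVP to B3LYP-D3(BJ)/6-31G(d)//B3LYP-D3(BJ)/def2-SVP lowers the barrier, counted from the separated molecules, by 1.3 kcal/mol. In electronic energy in the gas phase, the change from B3LYP-D3(BJ)/def2-SVP to B3LYP-D3(BJ)/def2-TZVP//B3LYP-D3(BJ)/def2-SVP raises the barrier, counted from the separated molecules, by 2.8 kcal/mol. In electronic energy in the gas phase, the change from B3LYP-D3(BJ)/def2-SVP to M06-2X/def2-TZVP//B3LYP-D3(BJ)/def2-SVP raises the barrier, counted from the separated molecules, by 8.0 kcal/mol. In electronic energy in the gas phase, the change from B3LYP-D3(BJ)/def2-SVP to ωB97X-D/def2-SVP//B3LYP-D3(BJ)/def2-SVP raises the barrier, counted from the separated molecules, by 4.0 kcal/mol.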